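`COC1=[CH:3][C@H:4]2[N:6]=[N:9][C@:1]1(C)[N:8]=[N:7]2`

Look first at the two bridgehead carbons. C1 carries a methyl group and sits next to the ring carbon that bears the methoxy group. C4 carries a hydrogen and sits next to C3, which has a hydrogen of its own and is double-bonded to that methoxy carbon. Three two-atom bridges join C1 and C4: that carbon pair, N6 with N9, and N7 with N8. The step as drawn is `COC1=[CH:3][C@H:4]2[N:6]=[N:9][C@:1]1(C)[N:8]=[N:7]2>>COc1[c:1](C)[n:9][n:6][cH:4][cH:3]1.[N:7]#[N:8]`. The step drawn here, read from left to right, is a retro-Diels-Alder loss of dinitrogen from the bicyclic adduct of an azine and an alkyne. C1-N8 and N7-C4 break, N7 and N8 leave as `N#N`, and the rest of the cage stays behind as `COc1ccnnc1C`, with the methoxy group and the methyl group on neighbouring ring carbons.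

So what does "the barrier" of this step mean? How high is the saddle point, and from which starting point is that height counted? How far does the number move when the method changes on the same structures? And how far does it move once a solvent is added?

One molecule goes in, so the count starts from that molecule. The setting, unless another is named: electronic energy, ωB97M-V/def2-TZVP//B3LYP-D3(BJ)/def2-SVP, the gas phase, with a barrier measured from the reactant at its lowest located minimum. The calculation puts this loss of the nitrogen bridge at a barrier of 2.0 kcal/mol at ωB97M-V/def2-TZVP//B3LYP-D3(BJ)/def2-SVP in the gas phase, in electronic energy, above the reactant at its lowest located minimum. A second starting point is the reactant end of the path itself, and there the step has a barrier of 2.0 kcal/mol at ωB97M-V/def2-TZVP//B3LYP-D3(BJ)/def2-SVP in the gas phase, in electronic energy, above the minimum at the reactant end of the path.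

Now hold the structures still and change the method. Keeping the structures of the saddle point and of the minima on both sides as B3LYP-D3(BJ)/def2-SVP gave them, the barrier in electronic energy above the reactant at its lowest located minimum in the gas phase is 1.0 kcal/mol at B3LYP-D3(BJ)/def2-SVP, 0.8 kcal/mol at B3LYP/6-31G(d), 0.9 kcal/mol at B3LYP-D3(BJ)/6-31G(d), 1.9 kcal/mol at PBE0-D3(BJ)/def2-TZVP and 2.0 kcal/mol at ωB97M-V/def2-TZVP. Each swap can also be set against the method that built the geometries. For the first swap, in electronic energy in the gas phase, the change from B3LYP-D3(BJ)/def2-SVP to B3LYP/6-31G(d)//B3LYP-D3(BJ)/def2-SVP moves the barrier, counted from the reactant at its lowest located minimum, by 0.2 kcal/mol: the two values count as about the same. For the next one, in electronic energy in the gas phase, the change from B3LYP-D3(BJ)/def2-SVP to B3LYP-D3(BJ)/6-31G(d)//B3LYP-D3(BJ)/def2-SVP moves the barrier, counted from the reactant at its lowest located minimum, by 0.1 kcal/mol: the two values count as about the same. For the swap to a new functional and basis set, in electronic energy in the gas phase, the change from B3LYP-D3(BJ)/def2-SVP to PBE0-D3(BJ)/def2-TZVP//B3LYP-D3(BJ)/def2-SVP moves the barrier, counted from the reactant at its lowest located minimum, by 0.9 kcal/mol: the two values count as about the same.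

Last comes the solvent question, asked with two solvents and two continuum models for each. In the first case, the barrier, counted from the reactant at its lowest located minimum, moves by 0.1 kcal/mol on the way from the gas phase into a conductor-like polarizable continuum model of acetonitrile, at B3LYP-D3(BJ)/def2-SVP, in electronic energy: the two values count as about the same. Changing the model for that solvent, the barrier, counted from the reactant at its lowest located minimum, moves by 0.2 kcal/mol on the way from the gas phase into the SMD (solvation model based on density) continuum model of acetonitrile, at B3LYP-D3(BJ)/def2-SVP, in electronic energy: the two values count as about the same. Turning to the other solvent, the barrier, counted from the reactant at its lowest located minimum, moves by 0.1 kcal/mol on the way from the gas phase into a conductor-like polarizable continuum model of toluene, at B3LYP-D3(BJ)/def2-SVP, in electronic energy: the two values count as about the same. With its second model, the barrier, counted from the reactant at its lowest located minimum, moves by 0.1 kcal/mol on the way from the gas phase into the SMD (solvation model based on density) continuum model of toluene, at B3LYP-D3(BJ)/def2-SVP, in electronic energy: the two values count as about the same.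

That leaves where the step ends up. This step shows a -64.9 kcal/mol reaction energy at B3LYP-D3(BJ)/def2-SVP in the gas phase, in electronic energy, between the minima at the two ends of the path. The same step has a -65.4 kcal/mol reaction energy at ωB97M-V/def2-TZVP//B3LYP-D3(BJ)/def2-SVP in the gas phase, in electronic energy, between the minima at the two ends of the path.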